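Which bonds have to be made, and which broken, in `C[C:9](=[O:8])[N-:5][N+:7]#[C:1]c1cc(F)cc(F)c1>>C[c:9]1[o:8][c:1](-c2cc(F)cc(F)c2)[n:7][n:5]1`?

As drawn, from left to right, this step is a ring closure of an N-acyl nitrile imine to a 1,3,4-oxadiazole.

One bond is new on the right-hand side, C1-O8, and no bond is broken outright. Three others change their drawn order: N5-C9, C1-N7 and C9-O8.

What does the reactant hold at these atoms? The reactant is `C[C:9](=[O:8])[N-:5][N+:7]#[C:1]c1cc(F)cc(F)c1`, and it has an acetyl group on N5. The carbonyl carbon C9 has three neighbours: the methyl carbon, O8 and N5. O8 is doubly bonded to C9 and has no other neighbour. N5 carries a formal negative charge and is joined to N7, which carries a formal positive charge. N7 is triply bonded to C1. C1 also bears a phenyl ring with two fluorine atoms, each meta to the ring carbon joined to C1.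

Which atoms close the ring? Five atoms stand in a row: O8, C9, N5, N7, C1. The ends of this row are O8 and C1, so a bond between them closes a five-membered ring.

What becomes of each bond? C1-O8 forms. C9-O8 drops to a single bond. N5-C9 rises to a double bond. C1-N7 drops from a triple to a double bond. The two nitrogens stay joined to each other, the methyl group stays on C9, and the fluorinated phenyl group stays on C1.

What is new in the product? The product is `C[c:9]1[n:5][n:7][c:1](-c2cc(F)cc(F)c2)[o:8]1`, a five-membered ring in which O8 links C1 and C9, with no formal charge on N5 or N7.

Both barriers count from the reactant at its lowest located minimum, at B3LYP-D3(BJ)/def2-SVP, with geometries and harmonic frequencies of that level, as an ideal gas at 298.15 K and 1 atm; in this class one molecule passes through the saddle point. The Gibbs free energy of activation is the electronic barrier plus the changes in zero-point energy and thermal enthalpy, plus the entropy term, which is minus the temperature times the change in entropy. 5.9 kcal/mol in electronic energy, 7.1 kcal/mol in free energy: a correction of +1.2 kcal/mol. One molecule keeps its translation and nearly all its rotation: the entropy term alone comes to +2.1 kcal/mol. 97 reactions of the class are counted: their median correction is +0.8 kcal/mol, and four of five run from +0.4 kcal/mol to +1.4 kcal/mol; here it lies inside that range. A margin of 0.6 kcal/mol around the electronic barrier plus 0.8 kcal/mol took in at least four in five of these reactions: keep it for a further reaction. Here: 6.7 kcal/mol by the sum, 7.1 kcal/mol by the calculation: 0.4 kcal/mol apart, inside the margin.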